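What sits on the atoms that react? The drawing is `C[CH2:7][OH:9].CC(=O)N(C)C[C:6](C)=[O:2]>>C[CH:7]=[O:9].CC(=O)N(C)C[C@@H:6](C)[OH:2]`. C7 bears a methyl group, H7 and O9, and O9 bears H9. C6 bears a methyl group, the doubly bonded O2 and a methylene that leads on to an amide nitrogen; that nitrogen also carries a methyl group and an acetyl group.

As drawn, from left to right, this step is an uncatalysed transfer of two hydrogens from an alcohol to a carbonyl group.

Which bonds must change? H7-C7 and O9-H9 break, while H7-C6 and H9-O2 form. C7-O9 rises to a double bond and C6-O2 drops to a single bond. What may one expect from that alone? The forecaster reasoned that the step would be costly with no metal or base to mediate it. It argued that a strong carbon-hydrogen bond would have to break and that a carbonyl pi bond would be disrupted with no charge stabilisation. The forecaster thought that the hydroxyl proton H9 would be easier to move than the hydride H7, so H9-O2 should change ahead of O9-H9. The forecaster judged the step to be close to thermoneutral, so the transition state should sit near the middle of the path. It expected one saddle to carry both transfers, with no intermediate on the way.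

A sceptic asks what a figure is counted from. Unless something else is named, barriers are counted from the complex of the two partners and given in electronic energy, in the gas phase, at B3LYP-D3(BJ)/def2-SVP. And what does a bond order mean here? By bond order is meant the Wiberg bond order in the IAO basis, by charge the IAO charge.

Where do H7 and H9 stand on the way up, between C7 and C6 and between O9 and O2? 49% of the way along the stretch of the path in which the bonds change, the electronic energy at B3LYP-D3(BJ)/def2-SVP in the gas phase lies 29.9 kcal/mol above the complex of the two partners; H7-C6 measures 1.44 Å (bond order 0.33), H9-O2 measures 1.32 Å (0.30), H7-C7 measures 1.26 Å (0.60), O9-H9 measures 1.07 Å (0.57).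

Where is the top of that climb? The transition state lies at 54% of the stretch of the path in which the bonds change.

How do H7-C6, H9-O2, H7-C7 and O9-H9 compare there? H7-C6, H9-O2, H7-C7 and O9-H9 are about equally far along at the transition state. The blind forecast that the transition state would be central holds: judged by how far the bond changes have come at the transition state, 50% on average (under 40% early, over 60% late), the transition state is central; the per cent of the stretch says where it lies on the way, which is another measure.

How high is the saddle? The calculation gives a 37.2 kcal/mol barrier at ωB97M-V/def2-TZVP//B3LYP-D3(BJ)/def2-SVP in the gas phase, in electronic energy, above the complex of the two partners. Beside it stands a 32.0 kcal/mol barrier at B3LYP-D3(BJ)/def2-SVP in the gas phase, in electronic energy, above the complex of the two partners. The blind forecast of 40.0 kcal/mol for the barrier in electronic energy above the complex of the two partners at B3LYP-D3(BJ)/def2-SVP in the gas phase proved 8.0 kcal/mol too high.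

Can H9-O2 and H7-C6 be told apart in time? Along the path H9-O2 and H7-C6 change together.

And H9, between O9 and O2? The blind forecast that H9-O2 would change before O9-H9 along the path stays open: the calculation does not settle it.

Next, the profile as a whole: the forecast that the path would run in one stage holds: the path has a single stage.

Past the saddle, what is left of H7-C7 and O9-H9, and how firm are H7-C6 and H9-O2? 75% of the way along the stretch of the path in which the bonds change, the electronic energy at B3LYP-D3(BJ)/def2-SVP in the gas phase lies 19.8 kcal/mol above the complex of the two partners; H7-C6 measures 1.12 Å (bond order 0.80), H9-O2 measures 0.99 Å (0.71), H7-C7 measures 1.66 Å (0.12), O9-H9 measures 1.50 Å (0.16). At 75% of that stretch the path is not yet at its end: the energy there lies 18.3 kcal/mol above the minimum at the product end of the path. The step has a 1.5 kcal/mol reaction energy at B3LYP-D3(BJ)/def2-SVP in the gas phase, in electronic energy, between the minima at the two ends of the path.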